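Two bonds have to be made in `CC[C:7]#[N+:6][CH2-:4].CCN(C)[C:8]#[N:9]>>CCN(C)[C:8]1=[N:9][CH2:4][N:6]=[C:7]1CC`: C7-C8 and C4-N9. No bond is drawn as broken outright. As drawn, from left to right, this step is a 1,3-dipolar cycloaddition of a nitrile ylide to a nitrile. Before trusting any number, read the atoms. C7 carries the ethyl group, C8 carries the nitrogen with its ethyl and methyl groups, and C4 is the methylene end. In the product, a five-membered ring of C4, N6, C7, C8 and N9 stands closed.

What has to be known before a barrier can be quoted? First, where the structures come from. The saddle point and the minima on both sides were optimised at B3LYP-D3(BJ)/def2-SVP, and every other level named below is a single point on those structures. The open questions are plain. How high is the saddle point, what does the reaction energy come to, and by how much does each number differ from one level to the next?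

Unless something else is named, an energy here is an electronic energy at B3LYP-D3(BJ)/def2-SVP in the gas phase, and a barrier is counted from the separated molecules. For this step the calculation finds a barrier in electronic energy above the separated molecules at B3LYP-D3(BJ)/def2-SVP in the gas phase that comes to 5.6 kcal/mol. Beside it stands a -69.0 kcal/mol reaction energy in electronic energy between the separate, relaxed molecules of the two sides at B3LYP-D3(BJ)/def2-SVP in the gas phase.

What part of that barrier belongs to the dispersion term? At B3LYP-D3(BJ)/def2-SVP, in electronic energy, the D3(BJ) dispersion term lowers the barrier, counted from the separated molecules, by 6.2 kcal/mol. The level that leaves the term out has a barrier in electronic energy above the separated molecules at B3LYP/def2-SVP//B3LYP-D3(BJ)/def2-SVP in the gas phase that comes to 11.8 kcal/mol. Its counterpart for the whole step is a -61.7 kcal/mol reaction energy in electronic energy between the separate, relaxed molecules of the two sides at B3LYP/def2-SVP//B3LYP-D3(BJ)/def2-SVP in the gas phase.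

Does the answer survive a change of functional on the same basis set? A sceptic asks this of each level in turn. One candidate offers a barrier in electronic energy above the separated molecules at PBE0-D3(BJ)/def2-SVP//B3LYP-D3(BJ)/def2-SVP in the gas phase that comes to 4.8 kcal/mol, and with it comes a -79.4 kcal/mol reaction energy in electronic energy between the separate, relaxed molecules of the two sides at PBE0-D3(BJ)/def2-SVP//B3LYP-D3(BJ)/def2-SVP in the gas phase. In electronic energy in the gas phase, the change from B3LYP-D3(BJ)/def2-SVP to PBE0-D3(BJ)/def2-SVP//B3LYP-D3(BJ)/def2-SVP moves the barrier, counted from the separated molecules, by 0.8 kcal/mol, which counts as about the same.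

The next candidate brings a barrier in electronic energy above the separated molecules at ωB97X-D/def2-SVP//B3LYP-D3(BJ)/def2-SVP in the gas phase that comes to 7.6 kcal/mol. For the step as a whole there is a -76.9 kcal/mol reaction energy in electronic energy between the separate, relaxed molecules of the two sides at ωB97X-D/def2-SVP//B3LYP-D3(BJ)/def2-SVP in the gas phase. In electronic energy in the gas phase, the change from B3LYP-D3(BJ)/def2-SVP to ωB97X-D/def2-SVP//B3LYP-D3(BJ)/def2-SVP raises the barrier, counted from the separated molecules, by 2.0 kcal/mol.

What remains to be checked? Two levels share one name before the slash and differ in their basis sets. The first of them has a barrier in electronic energy above the separated molecules at M06-2X/6-311+G(d,p)//B3LYP-D3(BJ)/def2-SVP in the gas phase that comes to 7.6 kcal/mol, and its reaction side shows a -69.9 kcal/mol reaction energy in electronic energy between the separate, relaxed molecules of the two sides at M06-2X/6-311+G(d,p)//B3LYP-D3(BJ)/def2-SVP in the gas phase. In electronic energy in the gas phase, the change from B3LYP-D3(BJ)/def2-SVP to M06-2X/6-311+G(d,p)//B3LYP-D3(BJ)/def2-SVP raises the barrier, counted from the separated molecules, by 2.0 kcal/mol.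

The second of them has a barrier in electronic energy above the separated molecules at M06-2X/def2-TZVP//B3LYP-D3(BJ)/def2-SVP in the gas phase that comes to 8.5 kcal/mol, paired with a -68.4 kcal/mol reaction energy in electronic energy between the separate, relaxed molecules of the two sides at M06-2X/def2-TZVP//B3LYP-D3(BJ)/def2-SVP in the gas phase. In electronic energy in the gas phase, the change from B3LYP-D3(BJ)/def2-SVP to M06-2X/def2-TZVP//B3LYP-D3(BJ)/def2-SVP raises the barrier, counted from the separated molecules, by 2.9 kcal/mol.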